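`[CH3:9][OH:5].CC(C)C[C:3](C(F)(F)F)=[O:6]>>[CH2:9]=[O:5].CC(C)C[C@@H:3](C(F)(F)F)[OH:6]`

`[CH3:9][OH:5].FC(F)(F)[C:3](c1ccccn1)=[O:6]>>[CH2:9]=[O:5].FC(F)(F)[C@H:3](c1ccccn1)[OH:6]`

The two reactions shown share their class: either one, taken from left to right as drawn, is an uncatalysed transfer of two hydrogens from an alcohol to a carbonyl group.

The single change between the two structures: the isobutyl member has an isobutyl group on C3, and the 2-pyridyl member has a 2-pyridyl group there. On the left-hand side of each reaction stand methanol and a ketone, with C3 as its carbonyl carbon, O6 as its carbonyl oxygen and a trifluoromethyl group as its other substituent. On the right-hand side stand formaldehyde and a secondary alcohol. The labels are the same in both members. The right-hand side has two bonds that the left-hand side does not have: H9-C3 forms at the carbonyl carbon, and H5-O6 forms at the carbonyl oxygen. Two bonds of methanol are gone: H9-C9 breaks and O5-H5 breaks. C9-O5 rises to a double bond, and C3-O6 drops to a single bond. On both sides the changed group sits directly on C3, an atom whose bonds change. The isobutyl group is attached there through its methylene carbon, the 2-pyridyl group through the ring carbon next to the ring nitrogen. That nitrogen stands two bonds from C3.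

The same structures, optimised at B3LYP-D3(BJ)/def2-SVP, are used for both kinds of energy, and the harmonic frequencies come from that level; the reaction energies compared come from the single level B3LYP-D3(BJ)/def2-SVP, for the gas phase; reaction energies are ranked with their signs, the more negative being the lower, and not ranked at 1.0 kcal/mol or less apart; one definition serves both members: right-hand side less left-hand side, taken between the separate, relaxed molecules of the two sides; in the zero-point-corrected energy each molecule's electronic energy is raised by the zero-point energy of its harmonic vibrations.

In electronic energy the isobutyl member shows a reaction energy of 0.4 kcal/mol, the 2-pyridyl member one of -3.0 kcal/mol, so that the 2-pyridyl member lies 3.4 kcal/mol lower.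

The reaction energies in the zero-point-corrected energy are 0.3 kcal/mol (the isobutyl member) and -3.5 kcal/mol (the 2-pyridyl member); the two differ by 3.8 kcal/mol, with the 2-pyridyl member the lower.

The 2-pyridyl member's reaction energy less the isobutyl member's equals the energy of an exchange on paper, in which the 2-pyridyl member's reaction runs forwards and the isobutyl member's backwards.

The shifts from electronic energy to the zero-point-corrected energy are -0.1 kcal/mol (the isobutyl member) and -0.5 kcal/mol (the 2-pyridyl member); the difference reads -3.4 kcal/mol in electronic energy and -3.8 kcal/mol in the zero-point-corrected energy and so changes by 0.4 kcal/mol.

From 215 reactions of this class 242 pairs were formed and counted: by size, reaction energies shift by 0.3 kcal/mol in the median and differences change by 0.2 kcal/mol; eight in ten differences change by no more than 0.4 kcal/mol; a lower member can be named in electronic energy in 153 pairs: in the zero-point-corrected energy the same member is lower in 145, the other in none, and the call is too close in 8; that count includes this pair.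

In the case of one more pair from this class, estimate the difference in the zero-point-corrected energy by the one in electronic energy; eight times out of ten the two lie within 0.4 kcal/mol; the ranking is kept in 145 of 153 ranked pairs; single reaction energies are shifted more, but less than twice as much: 0.3 kcal/mol against 0.2 kcal/mol in the median; the counts compare one setting with the other and give no verdict on the harmonic treatment.

This pair's own difference changes by 0.4 kcal/mol between the two settings, within the rule's 0.4 kcal/mol; the ranking is the same both times: the 2-pyridyl member lies lower in electronic energy and in the zero-point-corrected energy.

How often such an estimate holds was counted on some computed cases of the class; for further cases it may hold less often.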